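Two bonds are at stake in `C[BH-:8](C)[N+:4](c1ccoc1)=[C:7](C)C>>C[B:8](C)[N:4](c1ccoc1)[CH:7](C)C`: H8-C7 forms and B8-H8 breaks, as H8 passes from boron to carbon. The starting molecule is a Lewis adduct of dimethylborane and an imine of acetone, with the boron atom B8 bonded directly to the imine nitrogen N4. As drawn, B8 carries the formal negative charge and N4 the formal positive charge. Besides H8, B8 carries two methyl groups. N4 has three partners: B8, the imine carbon C7 and a furan ring, attached through a ring carbon one atom removed from the ring oxygen. C7 bears two methyl groups. The two atoms that trade H8 are both neighbours of N4, and the hydrogen travels between them across that one nitrogen. In the same step the C7-N4 double bond drops to a single bond, and both formal charges disappear. The product is a neutral aminoborane: C7 now holds the former H8 and has become the central carbon of an isopropyl group on N4, and B8 is left with three bonds and no hydrogen.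

Of this reaction's class 57 reactions are computed by us and summarised on a card (the numbers of one class's reactions, counted together); each is, as drawn, a hydride shift from boron to carbon in the Lewis adduct of a borane and an imine; without exception they start from the adduct of borane, dimethylborane, or another borane with a hydrogen on boron, and the N-methylimine of cyclobutanone, an imine of formaldehyde, an imine of acetone, or an N-methyl ketimine with two identical carbon groups on the imine carbon, and have their barrier counted from that adduct, not from the free reactants. At ωB97M-V/def2-TZVP//B3LYP-D3(BJ)/def2-SVP in the gas phase, all energies are electronic; a barrier counts from the minimum at the reactant end of the path. Eight of ten barriers of the card lie between 20.9 kcal/mol and 28.8 kcal/mol; the median is 25.1 kcal/mol. With each member left out in turn, the median of the others misses its barrier by 2.6 kcal/mol on the mean and comes within two kcal/mol for 49% of them. The other members' median gives this reaction 25.0 kcal/mol. Computed for this reaction itself, the barrier is 25.4 kcal/mol. The range of eight in ten of the card's barriers has this one inside it. By 0.4 kcal/mol the estimate is too low: a miss smaller than the card's mean error, 2.6 kcal/mol. At the saddle point, H8-C7 spans 1.88 Å to 1.99 Å over the card's middle eight tenths, is estimated at 1.93 Å and calculated at 1.90 Å; B8-H8 spans 1.25 Å to 1.27 Å over the card's middle eight tenths, is estimated at 1.26 Å and calculated at 1.26 Å.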